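A: Start with the groups next to the metal. `[Pd:4]([Br:3])(<-[C:5]1N(C=CN1c1c(C)cccc1C)c1c(C)cccc1C)[C@@H:1]([CH2:6]c1nc2n(cnc2c(-c2occc2)n1)Cc1ccc(F)cc1)C(=O)OC>>[PdH:4]<-1([Br:3])(<-[C:5]2N(C=CN2c2c(C)cccc2C)c2c(cccc2C)C)<-[CH:1](=[CH:6]1c1nc2c(c(-c3occc3)n1)ncn2Cc1ccc(cc1)F)C(=O)OC`

B: At the start Pd4 carries a dixylyl imidazolylidene carbene and bromide, and C1 completes the set, bearing the ester and bonded to C6, which carries the purine ring. That ring holds a furan ring and, on a ring nitrogen, a fluorobenzyl group.

A: What happens here is a beta-hydride elimination at palladium.

B: As drawn, Pd4-H6 forms, and C6-H6 breaks; C6 joins Pd4 as part of the bound alkene. The drawing omits it, but at the start H6 and C6 are already held by Pd4, an agostic contact. An arrow marks a ligand atom that lends electrons to the metal, and arrows from neighbouring carbons stand for one side-on hold.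

A: Behind the geometries and energies stands OrbMol v2, which is a neural network potential.

B: At the start C1 stands across Pd4 from C5, at the end the former H6 from Br3; forms with the ligands rearranged were not examined. At the end the two groups on the bound alkene stand on opposite sides of the double bond.

A: Tell me the forecaster's reasoning.

B: Working from the kind of step, the drawing and a short note on the start, with no number, the forecaster reasoned that much of the cost, opening a vacant site and turning the chain into line, had been paid before the count began. It judged that only a slide of H6 from C6 onto Pd4 remained, which pointed to a small barrier. It thought the weakly donating bromide would favour the forming hydride opposite it and keep the metal electrophilic, while the strong donation of the carbene would loosen Pd4-C1 and its xylyl rings would stay out of the motion. Against that, it reasoned, the ester and the electron-poor purine ring strengthened the metal-carbon bond at C1, which had enolate character, and made H6 less hydridic, with mild strain at C6 adding to the cost. It therefore settled on a barrier somewhat above the smallest values it had in mind. It pictured a late saddle point, with Pd4-H6 almost fully formed and C6-H6 well stretched.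

A: Now the calculation. OrbMol v2 imitates ωB97M-V/def2-TZVPD; a small network taught at this level on like steps corrected the electronic energies.

B: Then the energies.

A: The scale is gas-phase electronic energy, from the starting minimum, save where noted.

B: The step takes a climb of 2.5 kcal/mol in electronic energy to the saddle point. The barrier is that of one starting conformer. For the barrier in electronic energy the guess was 6.0 kcal/mol, 3.5 kcal/mol too high.

A: And the free energy of the climb?

B: The calculation gives 1.5 kcal/mol as the free energy of activation at 298 K and one atmosphere (low modes after Grimme). The correction enters the electronic energy only, and the thermal terms are the potential's own. The electronic energies contain no zero-point energy, while a hydrogen moves in this step.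

A: Where does the step end?

B: The end lies at -0.4 kcal/mol in electronic energy against the start, which counts as level. The free energy of the step at 298 K comes to -0.2 kcal/mol. One barrier of the step, forward or back, lies near the method's error.

A: What do the chain and the ligands do on the way?

B: Pd4-C6 goes from 2.26 Å in the starting form to 2.21 Å at the top of the barrier. Pd4-C1 goes from 2.04 Å through 2.14 Å at the top of the barrier to 2.25 Å. At the top of the barrier C1-C6 comes to 1.41 Å; it is 1.48 Å in the starting form and 1.36 Å in the final form. Pd4-Br3 runs from 2.44 Å through 2.50 Å at the top of the barrier to 2.56 Å. Pd4-C5 measures 2.02 Å at the top of the barrier, against 2.06 Å in the starting form and 1.99 Å in the final form. In the starting form the angle C1-Pd4-Br3 is 98°, at the top of the barrier 95°, in the final form 88°.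

A: And the travelling hydrogen?

B: In the starting form C6-H6 is 1.22 Å, at the top of the barrier 1.65 Å. The guess of 1.50 Å for C6-H6 in the transition structure came out 0.15 Å too short. Pd4-H6 runs from 1.55 Å at the top of the barrier to 1.53 Å in the final form. On Pd4-H6 at the saddle point the forecaster named 1.60 Å, which is 0.05 Å too long.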